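Ethyl member: `FC(F)[C:3](C(F)F)=[O+:6][O-:5].CC[OH:7]>>CC[O:7][C:3](C(F)F)(C(F)F)[O:6][OH:5]`. Isopropyl member: `FC(F)[C:3](C(F)F)=[O+:6][O-:5].CC(C)[OH:7]>>CC(C)[O:7][C:3](C(F)F)(C(F)F)[O:6][OH:5]`. One class holds both reactions shown: taken from left to right as drawn, either one is an addition of the O-H bond of a single water or alcohol molecule across a carbonyl oxide, computed in the gas phase.

Same in both the ethyl member and the isopropyl member: the left-hand side holds one carbonyl oxide, where C3 carries two difluoromethyl groups and is double-bonded to O6. O6 has a formal positive charge, and O5, attached to O6, has a formal negative charge. Beside it stands one alcohol with H7 on O7: ethanol in the ethyl member, isopropyl alcohol in the isopropyl member. The right-hand side is a single molecule in each case.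

Two bonds form and one breaks. C3-O7 forms, tying the alcohol's oxygen to the carbonyl oxide's carbon. O5-H7 forms, and O7-H7 breaks, so H7 ends up on the terminal oxygen. C3-O6 drops to a single bond, and the formal charges on O5 and O6 are gone. C3 now has four single bonds.

The one changed group is the one on O7: ethyl in one member, isopropyl in the other. On the left-hand side it sits directly on O7, an atom whose bonds change. On the right-hand side it is still on O7, now the link to C3. Ethyl has one methyl on the carbon bound to O7; isopropyl has two.

The reaction energies compared are electronic ones, for the gas phase; structures are not part of the comparison: reactants and products are those optimised at B3LYP-D3(BJ)/def2-SVP for both levels; a difference of 1.0 kcal/mol or less is too close to call; above that, the lower reaction energy is the more negative or less positive one; a reaction energy is, for both members, the difference between the separate, relaxed molecules of the two sides, left-hand side subtracted from right-hand side.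

The ethyl member's reaction energy at M06-2X/def2-TZVP amounts to -61.6 kcal/mol, the isopropyl member's to -60.5 kcal/mol; the difference comes to 1.1 kcal/mol, and the lower value belongs to the ethyl member.

Taken at ωB97M-V/def2-TZVP, the reaction energy is -59.0 kcal/mol in the ethyl member's case and -58.4 kcal/mol in the isopropyl member's; with a difference of 0.6 kcal/mol no lower member is named.

On paper, the isopropyl member's reaction forwards and the ethyl member's backwards add up to an exchange, whose energy is the isopropyl member's reaction energy less the ethyl member's.

The step from M06-2X/def2-TZVP to ωB97M-V/def2-TZVP changes the reaction energy of the ethyl member by +2.6 kcal/mol and that of the isopropyl member by +2.1 kcal/mol; the difference was +1.1 kcal/mol and becomes +0.6 kcal/mol: a change of 0.5 kcal/mol.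

For 156 counted pairs from 119 reactions of the class, the median shift of a reaction energy is 1.6 kcal/mol in size, the median change of a difference 0.2 kcal/mol; eight in ten differences change by 0.5 kcal/mol or less; 109 pairs can be ranked at M06-2X/def2-TZVP, and at ωB97M-V/def2-TZVP the ranking is unchanged in 103, reversed in none and lost, as too close, in 6; the pairs counted for the class include this pair.

In the case of one more pair from this class, take the difference at ωB97M-V/def2-TZVP to be its value at M06-2X/def2-TZVP: within 0.5 kcal/mol of that value eight times out of ten; in 103 of the 109 ranked pairs the lower member stays the same; one reaction energy alone shifts by 1.6 kcal/mol in the median, at least double the 0.2 kcal/mol of a difference; the counts compare one setting with the other and give no verdict on either level.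

Carried over unchanged, this pair's difference would be off by 0.5 kcal/mol, within the 0.5 kcal/mol allowed; at M06-2X/def2-TZVP the lower reaction energy belongs to the ethyl member; at ωB97M-V/def2-TZVP the call is too close.

How often such an estimate holds was counted on some computed cases of the class; for further cases it may hold less often.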